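Groups at the reacting atoms, read off `FC(F)[C:1]#[N+:7][S-:2].C1CC[C:6](=[O:4])C1>>FC(F)[C:1]1=[N:7][S:2][C:6]2(CCCC2)[O:4]1`: C1 carries a difluoromethyl group, and its other neighbour is N7, while C6 sits in a five-membered carbocycle, flanked by two methylene groups, with O4 as its remaining partner. The left molecule, `FC(F)[C:1]#[N+:7][S-:2]`, is a chain running from the difluoromethyl carbon through C1 and N7 to S2. C1-N7 is drawn as a triple bond, N7 carries the formal positive charge and S2 the formal negative charge, and N7 is the single neighbour of S2. The right molecule, `[O:4]=[C:6]1CCCC1`, is cyclopentanone, with O4-C6 drawn as a double bond and no substituent on the ring.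

As drawn, from left to right, this step is a 1,3-dipolar cycloaddition of a nitrile sulfide to a carbonyl group.

Four bonds change. Two are new: C1-O4 forms between the carbon end of the dipole and the carbonyl oxygen, and S2-C6 forms between the sulfur end and the carbonyl carbon. Two stay in place and change order: C1-N7 drops to a double bond and O4-C6 drops to a single bond. Nothing leaves, and every heavy atom of both molecules ends up in the one product, `FC(F)[C:1]1=[N:7][S:2][C:6]2(CCCC2)[O:4]1`. New in it is a five-membered ring of C1, N7, S2, C6 and O4, with no formal charges left. C6 is now a spiro centre shared with the carbocycle, and it bears O4 and S2 beside its two methylene groups. C1 bears O4, N7 and the difluoromethyl group.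

Barriers from the separated molecules, in electronic energy, in the gas phase, on geometries optimised at B3LYP-D3(BJ)/def2-SVP. Between B3LYP-D3(BJ)/def2-SVP and ωB97M-V/def2-TZVP this step's barrier moves by +2.9 kcal/mol: from 3.5 kcal/mol to 6.4 kcal/mol. Of its class 42 steps are computed alike: for them that move has a median of +2.8 kcal/mol, and eight of ten lie between +2.0 kcal/mol and +3.9 kcal/mol: this step lies inside that span. The barrier at B3LYP-D3(BJ)/def2-SVP with the class's median added came within 1.1 kcal/mol of the barrier at ωB97M-V/def2-TZVP in eight of ten or more of these steps: allow for as much on a next step of the class. For this step the sum is 6.3 kcal/mol and the barrier at ωB97M-V/def2-TZVP 6.4 kcal/mol: 0.1 kcal/mol apart, within the allowance; taken as it is, the barrier at B3LYP-D3(BJ)/def2-SVP misses that at ωB97M-V/def2-TZVP by 2.9 kcal/mol; this step is itself among the 42 steps counted.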